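On seeing `COC(=O)C[c:2]1[n:11][n:6][cH:3][n:9][n:1]1.[CH:8]#[CH:4]>>COC(=O)C[C@@:2]12[N:11]=[N:6][C@@H:3]([N:9]=[N:1]1)[CH:4]=[CH:8]2`, the forecaster thought of the six-membered ring as a diene across C2 and C3. It pictured the triple bond as the two-atom component. The step drawn here, read from left to right, is a Diels-Alder reaction of an azine with an alkyne. Partner A is `COC(=O)C[c:2]1[n:11][n:6][cH:3][n:9][n:1]1`, which bears N1, C2, C3, N6, N9 and N11, and partner B is `[CH:8]#[CH:4]`, which bears C4 and C8.

The ring of partner A holds six atoms in the sequence C2, N11, N6, C3, N9, N1. C2 carries a methylene group that leads on to a methyl ester, and C3 carries one hydrogen. Partner B has one hydrogen on each of C4 and C8. Two bonds form, C2-C8 and C3-C4. C8-C4 drops to a double bond. N1-N9 and N11-N6 rise to double bonds, while C2-N1, N9-C3, C2-N11 and N6-C3 drop to single bonds. In the drawn product, C2 and C3 are bridgeheads joined by three bridges of two atoms each: C8 and C4, N1 and N9, N11 and N6.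

The forecaster reasoned that the ring should be electron-deficient and should accept electrons from the triple bond. It judged that partner B would be a weak donor with no activating substituent, so the pairing should be a poor one. It reasoned that the loss of translational and rotational freedom should add an entropic penalty to the free energy of activation. The forecaster concluded that both costs should show in the barrier. For the lengths of the new bonds, the forecaster argued that the arm on C2 should make that end less willing to approach. The forecaster expected C3 to be more accessible with only its hydrogen. It thought that C3 should also be more electron-poor under the pull of its neighbouring nitrogens, a mistaken reason, since C2 is flanked by nitrogens in just the same way. C3-C4 should then be the shorter of the two forming bonds, and C2-C8 should be the longer. The forecaster concluded that the transition state should be central.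

The separated molecules come next, each with its frontier orbitals. Partner A has the HOMO of partner A at -6.6 eV at B3LYP-D3(BJ)/def2-SVP and the LUMO of partner A at -3.0 eV at B3LYP-D3(BJ)/def2-SVP. Partner B has the HOMO of partner B at -8.0 eV at B3LYP-D3(BJ)/def2-SVP and the LUMO of partner B at 1.0 eV at B3LYP-D3(BJ)/def2-SVP. Across the pair, the gap from the HOMO of partner B to the LUMO of partner A at B3LYP-D3(BJ)/def2-SVP, 5.0 eV, is smaller than the gap from the HOMO of partner A to the LUMO of partner B at B3LYP-D3(BJ)/def2-SVP, 7.5 eV. The saddle point connecting the two sides of the step has a single imaginary frequency of 494i cm-1. The path runs in one stage.

The level is ωB97M-V/def2-TZVP//B3LYP-D3(BJ)/def2-SVP in the gas phase, the energies are given in free energy (low modes after Grimme, 1 atm) and a barrier is counted from the separated molecules, unless something else is named. As for the height of the climb, the barrier in free energy (low modes after Grimme, 1 atm) above the separated molecules in the gas phase, always with the saddle point and the minima on both sides as optimised at B3LYP-D3(BJ)/def2-SVP, comes to 24.0 kcal/mol at B3LYP-D3(BJ)/def2-SVP, 29.5 kcal/mol at B3LYP/6-31G(d), 27.5 kcal/mol at M06-2X/6-311+G(d,p), 24.7 kcal/mol at M06-2X/6-31G(d) and 29.1 kcal/mol at ωB97M-V/def2-TZVP. The blind forecast of 33.0 kcal/mol for the barrier in free energy (low modes after Grimme, 1 atm) above the separated molecules at ωB97M-V/def2-TZVP//B3LYP-D3(BJ)/def2-SVP in the gas phase lies 3.9 kcal/mol over the calculated value. The step as a whole comes to a reaction energy of -25.8 kcal/mol between the separate, relaxed molecules of the two sides, in free energy (low modes after Grimme, 1 atm) at ωB97M-V/def2-TZVP//B3LYP-D3(BJ)/def2-SVP in the gas phase.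

The geometry of the saddle point is best taken one new bond at a time. At the carbon with the ester arm, the optimised structure has C2-C8 measuring 2.22 Å at the transition state. The forecast of 2.31 Å for C2-C8 is 0.09 Å longer than the calculated value and counts as a hit. At the carbon with the hydrogen, the structure has C3-C4 measuring 2.13 Å. The forecast of 2.21 Å for C3-C4 is 0.08 Å longer than the calculated value and counts as a hit.

Lengths give one view of the saddle point, and the electrons give another. By bond order is meant the Wiberg bond order in the IAO basis, by charge the IAO charge, at B3LYP-D3(BJ)/def2-SVP. The new bonds appear as C2-C8 with a bond order of 0.30 at the transition state and C3-C4 with a bond order of 0.35, and the bond between the two alkyne carbons appears as C8-C4 with a bond order of 2.55. On one side of the ring stand C2-N1 with a bond order of 1.24, N9-C3 with a bond order of 1.24 and N1-N9 with a bond order of 1.60. On the other side stand C2-N11 with a bond order of 1.24, N6-C3 with a bond order of 1.25 and N11-N6 with a bond order of 1.59. Between the partners, partner B has given up 0.09 e of charge at the transition state, and partner A has taken up 0.09 e of charge at the transition state.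

The imaginary mode moves both new bonds. Of the stretching of the two forming bonds in the imaginary mode, C2-C8 makes up 44%. Of the stretching of the two forming bonds in the imaginary mode, C3-C4 makes up 56%. The pair of bonds has a synchronicity of 0.94 at the transition state, and at the transition state, C3-C4 and C2-C8 are about equally far along.

How far along the path does this saddle point lie? C2-C8 has covered 29% of the way to its product bond order at the transition state. C3-C4 has covered 33% of the way to its product bond order. The two forming bonds have made 31% of their change in bond order on average. The blind forecast that the transition state would be central does not hold: the transition state is early.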